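What sits on the reacting atoms? The step as drawn is `COC[C:8](=[CH2:2])[CH2:3][N+:7](C)(C)[O-:6]>>COC[C:8]([CH2:2][O:6][N:7](C)C)=[CH2:3]`. In the reactant, C3 is a methylene carbon joined to N7 and to C8. N7 has four bonds, to C3, to O6 and to two methyl groups; it bears a formal positive charge, and O6 a formal negative one. C8 carries the methoxymethyl group and a double bond to C2, a terminal methylene carbon.

Which atoms lie in a row? Reading along the reactant gives O6, N7, C3, C8 and C2, a chain of five atoms whose ends, O6 and C2, share no bond. The two methyl groups branch off at N7 and the methoxymethyl group branches off at C8, the middle carbon of the three-carbon unit. None of these groups belongs to the chain.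

What has to change to reach the product? In `[CH2:3]=[C:8](COC)[CH2:2][O:6][N:7](C)C`, O6 is bonded to C2 and N7 has no bond to C3. The double bond now lies between C8 and C3, with C3 as the new terminal methylene carbon. The nitrogen-oxygen bond stands on both sides of the arrow, and the two methyl groups stay on N7. The product bears no formal charge on N7 or O6.

What does the methoxymethyl group do in all this? It stays on C8 on both sides, and its ether oxygen keeps the same two bonds. So the single step takes the nitrogen off one end of the three-carbon unit and puts the oxygen on the other.

How high is the barrier of this step? Each number in a solvent rests on single points at the gas-phase geometries, in electronic energy at B3LYP-D3(BJ)/def2-SVP, and is set against the gas phase; the barrier is counted from the minimum at the reactant end of the path; up to 0.5 kcal/mol counts as about the same. The calculation gives this step a barrier of 12.4 kcal/mol in the gas phase. Acetonitrile raises the barrier by 5.2 kcal/mol in the conductor-like model and raises it by 3.7 kcal/mol in SMD. Toluene raises the barrier by 2.8 kcal/mol in the conductor-like model and raises it by 1.4 kcal/mol in SMD. Acetonitrile leaves the barrier 2.4 kcal/mol above where toluene leaves it, both in the conductor-like model.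

Which atoms take part in the bonds that change? The charges are IAO charges. The labelled atoms are C2, C3 and C8 of the three-carbon unit, N7 and O6: C2-O6 forms, C3-N7 breaks, C8-C3 rises to a double bond and C2-C8 drops to a single bond. The labelled atoms bear 0.33 e less charge, whatever its sign, at the transition state than at the reactant end of the path. Take 100 steps computed alike whose labelled atoms bear over 0.10 e less charge, signs aside, at the transition state: acetonitrile in the conductor-like model lowers the barrier in 31 of them, leaves it about the same in 36 and raises it in 33; this step is among the 33 with the higher barrier; in SMD acetonitrile raises this step's barrier. B3LYP-D3(BJ)/def2-SVP puts this step's gas-phase barrier too low: on the same geometries ωB97M-V/def2-TZVP gives 23.4 kcal/mol.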